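What can be read off the drawing before any number is asked for? The reactant is `C=C(CC)CNC=O`, with labels `C=[C:3](C[NH:4][CH:2]=O)[CH2:9]C`. C3 is an alkene carbon. It bears a terminal methylene group, the ethyl group through C9, and a methylene carbon that carries N4. N4 bears one hydrogen and the formyl carbon C2, which is double-bonded to oxygen. The products are `C=[C:3]1C[NH:4]1` and `C[CH2:9][CH:2]=O`.

Which bonds must change? C9-C3 breaks and N4-C2 breaks. C9-C2 forms and N4-C3 forms. The new bond N4-C3 closes a ring of three atoms that keeps the exocyclic methylene group on C3. The four reacting atoms make a ring of four atoms at the saddle point.

What would one say without a computer? The forecaster reasoned that the formyl carbon should be a poor acceptor for an alkyl carbon that has no activation. It reasoned that giving up the amide bond would cost extra. The forecaster argued that nothing on the alkene carbon would invite attack by nitrogen, and that the small ring with its exocyclic double bond should be costly to make. The forecaster judged that the aldehyde product would give nothing back. From this it expected a very high barrier, of the kind it thought belongs to thermal fragmentations with tight rings of four. On the geometry, the forecaster thought that nitrogen would be the better nucleophile and would close onto the nearby alkene carbon, while the saturated ethyl carbon was expected to have further to reach. It expected the forming nitrogen-carbon bond to be the shorter and the more advanced of the two forming bonds.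

How long are the four bonds at the saddle point? The calculation gives C9-C2 at 2.42 Å and N4-C3 at 1.47 Å and C9-C3 at 2.20 Å and N4-C2 at 1.49 Å at the transition state. On the forming carbon-carbon contact: the forecast of 2.15 Å for C9-C2 came out 0.27 Å too short. On the forming bond to nitrogen: the forecast of 1.95 Å for N4-C3 came out 0.48 Å too long.

A length alone does not say how much of a bond is there, so what measure is used? Here by bond order is meant the Wiberg bond order in the IAO basis, by charge the IAO charge, at B3LYP-D3(BJ)/def2-SVP on the data set's geometries. For the forming pair, the bond order of N4-C3 at the transition state, 0.85, is larger than that of C9-C2, 0.23. For the breaking pair, the bond order of C9-C3 at the transition state, 0.36, is smaller than that of N4-C2, 0.84. How far has each bond come as a share of its own change? On the forming pair: C9-C2 stands at 23% of its change in bond order at the transition state, and N4-C3 stands at 79% of its change in bond order. On the breaking pair: C9-C3 stands at 64% of its change in bond order, and N4-C2 stands at 32% of its change in bond order. On the two forming bonds: the blind forecast that N4-C3 would be further along than C9-C2 at the transition state holds: N4-C3 is further along than C9-C2 at the transition state. Around the ethyl carbon, C9-C3 is further along than C9-C2 at the transition state. Around nitrogen, at the transition state, N4-C2 is less advanced than N4-C3.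

Where does the charge sit on the carbon that is held by two partial bonds? The calculation puts -0.41 e on C9 at the transition state, beside 0.27 e on C2.

Does the saddle point look like one side or the other? Over the set, on average the four forming and breaking bonds stand at 50% of their change in bond order, and this is a central transition state. The calculation also gives a synchronicity of 0.71 at the transition state.

Only now the energies, and what has to be known about them beforehand? Throughout, the level is B3LYP-D3/TZVP in the gas phase and the energies are given in electronic energy, unless something else is named; a barrier is counted from the reactant as the data set optimised it on its own. The saddle point and the energies, at B3LYP-D3/TZVP, come from the RGD1 data set, which assigned the saddle point to this reaction with a trained classifier and reports no path followed from it at a DFT level; ours, on the data set's geometries, are the bond orders and charges, at B3LYP-D3(BJ)/def2-SVP.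

How high is the climb? The calculation gives a 129.9 kcal/mol barrier in electronic energy at B3LYP-D3/TZVP in the gas phase (above the reactant as the data set optimised it on its own). On that height: the blind forecast of 75.0 kcal/mol for the barrier in electronic energy at B3LYP-D3/TZVP in the gas phase (above the reactant as the data set optimised it on its own) came out 54.9 kcal/mol too low. How do the two sides compare? The calculation gives a 58.8 kcal/mol reaction energy in electronic energy at B3LYP-D3/TZVP in the gas phase (between the molecules of the two sides, each as the data set optimised it on its own). What remains for the way back is a reverse barrier of 71.1 kcal/mol in electronic energy at B3LYP-D3/TZVP in the gas phase (above the separate products, each as the data set optimised it on its own).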